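`[CH3:9][OH:8].c1ccc(/[N:7]=[CH:4]/c2ccncc2)cc1`

Notes to self on this step. Groups first. C9 is a methyl carbon carrying O8, O8 carries the hydroxyl hydrogen H8, and H9 is one of the hydrogens on C9. In the other partner, N7 bears a phenyl ring. C4 bears one hydrogen and a pyridine ring, attached at the ring carbon opposite the ring nitrogen, and C4 and N7 are joined by a double bond. The reaction as drawn: `[CH3:9][OH:8].c1ccc(/[N:7]=[CH:4]/c2ccncc2)cc1>>[CH2:9]=[O:8].c1ccc([NH:7][CH2:4]c2ccncc2)cc1`. As drawn, from left to right, this step is an uncatalysed transfer of two hydrogens from an alcohol to an imine.

Two bonds form, H9-C4 and H8-N7, and two break, H9-C9 and O8-H8. C9-O8 rises to a double bond and C4-N7 drops to a single bond. The alcohol partner leaves as formaldehyde, and the imine partner ends as a secondary amine with the phenyl ring still on N7.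

The forecaster pictured H8 moving as a proton to N7 and H9 moving as a hydride to C4, both in one smooth passage over a single saddle. It reasoned that the hydroxyl proton would be the more mobile of the two and that N7 would be a good base, so H8 should reach N7 ahead of the hydride's arrival at C4. The forecaster reasoned that the hydride motion would carry the cost of the barrier, since a methyl hydrogen of an alcohol should be a poor hydride and no metal, base or acid would polarize either partner. The forecaster judged the step roughly thermoneutral, so the saddle should sit midway between the two ends.

Now the path itself, starting from the reactant end. What follows is electronic energy at B3LYP-D3(BJ)/def2-SVP in the gas phase wherever nothing else is named, with each barrier counted from the complex of the two partners. By bond order is meant the Wiberg bond order in the IAO basis.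

On the climb, the bonds to watch are H8-N7 and H9-C4. 5% into the stretch of the path in which the bonds change, the electronic energy at B3LYP-D3(BJ)/def2-SVP in the gas phase stands at 14.3 kcal/mol above the complex of the two partners; H9-C4 is 1.93 Å long (bond order 0.05), H8-N7 is 1.59 Å long (0.16), H9-C9 is 1.11 Å long (0.90), O8-H8 is 0.99 Å long (0.72).

Where does the transition state lie? The transition state comes at 50% of the stretch of the path in which the bonds change. That saddle carries a barrier of 33.8 kcal/mol in electronic energy above the complex of the two partners at B3LYP-D3(BJ)/def2-SVP in the gas phase. Beside it stands a barrier of 38.2 kcal/mol in electronic energy above the complex of the two partners at ωB97M-V/def2-TZVP//B3LYP-D3(BJ)/def2-SVP in the gas phase. On the height of the saddle, the blind forecast of 42.0 kcal/mol for the barrier in electronic energy above the complex of the two partners at B3LYP-D3(BJ)/def2-SVP in the gas phase was 8.2 kcal/mol too high. Its position: the blind forecast that the transition state would be central holds: judged by how far the bond changes have come, the transition state is central. The forecast that the path would run in one stage holds: the path has a single stage.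

Do the bonds change together or one after the other? Along the path H9-C9 lags behind H8-N7, and along the path H9-C9 lags behind O8-H8. At the saddle, take the pair around H8: O8-H8 and H8-N7 are about equally far along at the transition state. The pair around H9 goes the same way in its own terms: H9-C9 and H9-C4 are about equally far along at the transition state. For the two bonds that form, H8-N7 is half changed at 38% of the stretch of the path in which the bonds change, and H9-C4 is half changed at 58% of that stretch. Their sequence: the blind forecast that H8-N7 would change before H9-C4 along the path holds: along the path H8-N7 changes before H9-C4.

Next come H9-C9 and O8-H8, the two bonds that break. 74% into the stretch of the path in which the bonds change, the electronic energy at B3LYP-D3(BJ)/def2-SVP in the gas phase stands at 24.2 kcal/mol above the complex of the two partners; H9-C4 is 1.18 Å long (bond order 0.73), H8-N7 is 1.03 Å long (0.79), H9-C9 is 1.63 Å long (0.17), O8-H8 is 1.60 Å long (0.11). The point at 74% of that stretch is not the path's end: its energy stands 20.4 kcal/mol above the minimum at the product end of the path. The step has a reaction energy in electronic energy between the minima at the two ends of the path at B3LYP-D3(BJ)/def2-SVP in the gas phase that comes to 3.8 kcal/mol.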